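In `CC(C)(C)[C+]([CH:1]=[CH2:6])[C:4](F)=[CH2:5]>>CC(C)(C)C1=[C:4](F)[CH2:5][CH2:6][CH+:1]1` one bond has to be made, C6-C5, and none has to be broken outright. C6-C1 drops to a single bond, and C4-C5 drops to a single bond. The product `CC(C)(C)C1=[C:4](F)[CH2:5][CH2:6][CH+:1]1` carries a five-membered ring, with the fluorine and the tert-butyl group on the two carbons of its double bond. The formal positive charge stands on the carbon bearing the tert-butyl group in the reactant and on C1 in the product.

As drawn, from left to right, this step is a 4 pi electrocyclic ring closure of a pentadienyl cation.

A sceptic asks what "the barrier" of this step refers to. Which energy is meant, counted from which zero, and by which method? Barriers are counted from the minimum at the reactant end of the path; unless something else is named they are given in electronic energy, in the gas phase, at ωB97M-V/def2-TZVP//B3LYP-D3(BJ)/def2-SVP. The starting figure for this saddle point is then a barrier of 5.1 kcal/mol in electronic energy above the minimum at the reactant end of the path at ωB97M-V/def2-TZVP//B3LYP-D3(BJ)/def2-SVP in the gas phase.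

What do the vibrations do to that number? With zero-point energy included, the step has a barrier of 4.8 kcal/mol in electronic energy with zero-point energy above the minimum at the reactant end of the path at ωB97M-V/def2-TZVP//B3LYP-D3(BJ)/def2-SVP in the gas phase. And the enthalpy? The calculation gives a barrier of 4.3 kcal/mol in enthalpy above the minimum at the reactant end of the path at ωB97M-V/def2-TZVP//B3LYP-D3(BJ)/def2-SVP in the gas phase. What does free energy say? The harmonic treatment yields a barrier of 5.4 kcal/mol in free energy (harmonic, 1 atm) above the minimum at the reactant end of the path at ωB97M-V/def2-TZVP//B3LYP-D3(BJ)/def2-SVP in the gas phase.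

The soft vibrations need a second look. The treatment of low modes after Grimme places the entropy of each vibration between that of a harmonic oscillator and that of a free rotor, the softer vibrations lying closer to the rotor, while zero-point energy and enthalpy stay harmonic. With that treatment the step has a barrier of 5.3 kcal/mol in free energy (low modes after Grimme, 1 atm) above the minimum at the reactant end of the path at ωB97M-V/def2-TZVP//B3LYP-D3(BJ)/def2-SVP in the gas phase.

The standard state remains to be checked. The harmonic treatment now yields a barrier of 5.4 kcal/mol in free energy (harmonic, 1 M) above the minimum at the reactant end of the path at ωB97M-V/def2-TZVP//B3LYP-D3(BJ)/def2-SVP in the gas phase, and the Grimme treatment yields a barrier of 5.3 kcal/mol in free energy (low modes after Grimme, 1 M) above the minimum at the reactant end of the path at ωB97M-V/def2-TZVP//B3LYP-D3(BJ)/def2-SVP in the gas phase.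

Does the height depend on the method applied to the same structures? Keeping the structures of the saddle point and of the minima on both sides as B3LYP-D3(BJ)/def2-SVP gave them, the barrier in electronic energy above the minimum at the reactant end of the path in the gas phase is 5.9 kcal/mol at B3LYP-D3(BJ)/def2-SVP, 5.8 kcal/mol at B3LYP-D3(BJ)/6-31G(d), 6.0 kcal/mol at M06-2X/6-31G(d), 6.2 kcal/mol at M06-2X/def2-TZVP and 5.1 kcal/mol at ωB97M-V/def2-TZVP. One check keeps the functional and changes the basis set: in electronic energy in the gas phase, the change from B3LYP-D3(BJ)/def2-SVP to B3LYP-D3(BJ)/6-31G(d)//B3LYP-D3(BJ)/def2-SVP moves the barrier, counted from the minimum at the reactant end of the path, by 0.1 kcal/mol, which counts as about the same. A second check changes the functional: in electronic energy in the gas phase, the change from B3LYP-D3(BJ)/def2-SVP to M06-2X/6-31G(d)//B3LYP-D3(BJ)/def2-SVP moves the barrier, counted from the minimum at the reactant end of the path, by 0.1 kcal/mol, which counts as about the same. A third changes functional and basis set: in electronic energy in the gas phase, the change from B3LYP-D3(BJ)/def2-SVP to M06-2X/def2-TZVP//B3LYP-D3(BJ)/def2-SVP moves the barrier, counted from the minimum at the reactant end of the path, by 0.3 kcal/mol, which counts as about the same.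

What of a surrounding medium? The calculation tries two solvents, each with two continuum models. For the first solvent, going from the gas phase to a conductor-like polarizable continuum model of toluene at B3LYP-D3(BJ)/def2-SVP, in electronic energy, moves the barrier, counted from the minimum at the reactant end of the path, by 0.9 kcal/mol, which counts as about the same, and going from the gas phase to the SMD (solvation model based on density) continuum model of toluene at B3LYP-D3(BJ)/def2-SVP, in electronic energy, lowers the barrier, counted from the minimum at the reactant end of the path, by 1.3 kcal/mol. For the second solvent, going from the gas phase to a conductor-like polarizable continuum model of acetonitrile at B3LYP-D3(BJ)/def2-SVP, in electronic energy, lowers the barrier, counted from the minimum at the reactant end of the path, by 1.7 kcal/mol, and going from the gas phase to the SMD (solvation model based on density) continuum model of acetonitrile at B3LYP-D3(BJ)/def2-SVP, in electronic energy, lowers the barrier, counted from the minimum at the reactant end of the path, by 2.2 kcal/mol.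

Where does the step lead? The step has a reaction energy in electronic energy between the minima at the two ends of the path at B3LYP-D3(BJ)/def2-SVP in the gas phase that comes to -30.1 kcal/mol. The step shows a reaction energy in electronic energy between the minima at the two ends of the path at ωB97M-V/def2-TZVP//B3LYP-D3(BJ)/def2-SVP in the gas phase that comes to -34.1 kcal/mol.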